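`C=C/[CH:5]=[N+:1](\C)[CH2-:8].c1cncc([C:7]#[CH:6])c1>>C=C[C@H:5]1[N:1](C)[CH2:8][CH:6]=[C:7]1c1cccnc1`

`C=C/[CH:5]=[N+:1](\C)[CH2-:8].COC[C:7]#[CH:6]>>C=C[C@H:5]1[N:1](C)[CH2:8][CH:6]=[C:7]1COC`

The pair shown is made of two reactions of a single class: from left to right as drawn, a 1,3-dipolar cycloaddition of an azomethine ylide to an alkyne each time.

One group tells the two structures apart: the group on C7 is 3-pyridyl in the 3-pyridyl member and methoxymethyl in the methoxymethyl member. On the left-hand side of each reaction stand two molecules. One, common to both members, is the azomethine ylide: N1 carries a methyl group and a positive charge, is double-bonded to C5, which bears a vinyl group, and is singly bonded to C8, a methylene end with the negative charge. The other is the alkyne, with a triple bond between C6, which carries a hydrogen, and C7. On the right-hand side of each reaction stands one molecule, a five-membered ring of N1, C5, C7, C6 and C8, with no formal charge. The right-hand side has two bonds that the left-hand side lacks: C5-C7 and C8-C6 form. C5-N1 drops to a single bond and C7-C6 drops to a double bond. The changed group sits directly on C7, an atom whose bonds change, on both sides: on an alkyne carbon at the left, on a ring double bond at the right. In the 3-pyridyl member a ring carbon of the pyridine is attached to C7; in the methoxymethyl member a methylene carbon is, with the oxygen one atom beyond it.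

Lower means further towards the negative; at 1.0 kcal/mol or less apart, two reaction energies are too close to call; either member's reaction energy is a difference between the separate, relaxed molecules of the two sides: right-hand side less left-hand side; the four numbers rest on the structures optimised in the gas phase; what is compared throughout is the electronic reaction energy at B3LYP-D3(BJ)/def2-SVP.

Taken in the gas phase, the reaction energy is -78.0 kcal/mol in the 3-pyridyl member's case and -80.2 kcal/mol in the methoxymethyl member's, so that the methoxymethyl member lies 2.2 kcal/mol lower.

In a conductor-like polarizable continuum model of toluene the 3-pyridyl member shows a reaction energy of -75.8 kcal/mol, the methoxymethyl member one of -77.4 kcal/mol, so that the methoxymethyl member lies 1.6 kcal/mol lower.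

Subtracting the 3-pyridyl member's reaction energy from the methoxymethyl member's gives the energy of a formal exchange: the methoxymethyl member's reaction forwards, the 3-pyridyl member's backwards.

The step from the gas phase to the conductor-like model of toluene changes the reaction energy of the 3-pyridyl member by +2.2 kcal/mol and that of the methoxymethyl member by +2.8 kcal/mol; the difference was -2.2 kcal/mol and becomes -1.6 kcal/mol: a change of 0.6 kcal/mol.

For this class the count runs over 545 pairs, which draw on 374 reactions: the median shift of a reaction energy is 2.3 kcal/mol in size, the median change of a difference 0.4 kcal/mol; eight in ten differences change by 0.8 kcal/mol or less; for the 468 pairs that can be ranked in the gas phase, the ranking in the conductor-like model of toluene is the same in 462, reversed in none and too close to call in 6; this pair is part of that count.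

For one more pair from the class, estimate the difference in the conductor-like model of toluene by the one in the gas phase; eight times out of ten the two lie within 0.8 kcal/mol; in 462 of the 468 ranked pairs the lower member stays the same; single reaction energies are shifted at least twice as much, 2.3 kcal/mol against 0.4 kcal/mol in the median; whether the continuum model is right in itself, these counts do not say.

Carried over unchanged, this pair's difference would be off by 0.6 kcal/mol, within the 0.8 kcal/mol allowed; the ranking is the same both times: the methoxymethyl member lies lower in the gas phase and in the conductor-like model of toluene.

How often such an estimate holds was counted on some computed cases of the class; for further cases it may hold less often.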